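`C/[N+:7]([CH2-:4])=[CH:6]/c1ccc(F)cc1.C[C:8]#[C:3]Br`

Student: When this ylide meets the alkyne, what happens to the bonds, and how high is the barrier?

Tutor: Start with the bonds that have to be made, C6-C3 and C4-C8, and read them off the reaction as drawn: `C/[N+:7]([CH2-:4])=[CH:6]/c1ccc(F)cc1.C[C:8]#[C:3]Br>>C[N:7]1[CH2:4][C:8](C)=[C:3](Br)[C@H:6]1c1ccc(F)cc1`. Nothing is drawn as breaking. Take the ylide: N7 sits between C4, a methylene end, and C6, which carries the fluorophenyl ring, and N7 also holds a methyl group. As drawn, N7 bears a positive charge and C4 a negative one, and a double bond joins N7 to C6. Now the alkyne: C3 holds the bromine, C8 holds a methyl group, and a triple bond joins the two.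

The new bond C6-C3 links the carbon with the fluorophenyl ring to the carbon with the bromine. The new bond C4-C8 links the methylene end to the carbon with the methyl group. The product holds a five-membered ring made of N7, C4, C8, C3 and C6, and it carries no formal charges. In the drawing, C6-N7 drops to a single bond and C3-C8 drops from a triple to a double bond. In the product, C6 holds a hydrogen, the fluorophenyl ring, N7 and C3.

As drawn, from left to right, this step is a 1,3-dipolar cycloaddition of an azomethine ylide to an alkyne.

Now the conventions for the numbers. Unless something else is named, an energy here is an electronic energy at B3LYP-D3(BJ)/def2-SVP in the gas phase and a barrier is counted from the complex of the two partners. Bond orders are Wiberg bond orders in the IAO basis and charges are IAO charges.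

Three things stay open, and we can take them one at a time. Where does the transition state lie on the path? The transition state comes at 26% of the stretch of the path in which the bonds change. Watch C6 and C3, and C4 and C8: in the calculation, 26% into the stretch of the path in which the bonds change, the electronic energy at B3LYP-D3(BJ)/def2-SVP in the gas phase stands at 7.4 kcal/mol above the complex of the two partners; C6-C3 is 2.56 Å long (bond order 0.17), C4-C8 is 2.52 Å long (0.19).

How high is the barrier? The calculation finds a barrier of 7.4 kcal/mol in electronic energy above the complex of the two partners at B3LYP-D3(BJ)/def2-SVP in the gas phase. Beside it stands a barrier of 8.6 kcal/mol in electronic energy above the complex of the two partners at ωB97M-V/def2-TZVP//B3LYP-D3(BJ)/def2-SVP in the gas phase.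

How far have the forming bonds come at the transition state, judged by their bond orders? Early or late is judged here by the bond orders: on average the two forming bonds have come 18% of their way at the transition state (early under 40%, late over 60%), which makes it early; the place on the way, in per cent of the stretch, is a second measure. The path has a single stage.

Then take the same four atoms, C6, C3, C4 and C8: 76% into the stretch of the path in which the bonds change, the electronic energy at B3LYP-D3(BJ)/def2-SVP in the gas phase stands at 31.1 kcal/mol below the complex of the two partners; C6-C3 is 1.92 Å long (bond order 0.75), C4-C8 is 1.81 Å long (0.82). At 76% of that stretch the path is not yet at its end: the energy there lies 49.2 kcal/mol above the minimum at the product end of the path. The calculation gives a reaction energy that comes to -80.3 kcal/mol in electronic energy between the minima at the two ends of the path at B3LYP-D3(BJ)/def2-SVP in the gas phase.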